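Bonds to make and break, straight off the drawing `c1coc(C[C:9](Cc2ccco2)=[O+:6][O-:7])c1.[OH2:4]>>c1coc(C[C:9](Cc2ccco2)([O:6][OH:7])[OH:4])c1`: C9-O4 and O7-H4 form, O4-H4 breaks. As drawn, from left to right, this step is an addition of the O-H bond of a single water or alcohol molecule across a carbonyl oxide, computed in the gas phase.

Left side, two molecules. One is the carbonyl oxide `[O-:7][O+:6]=[C:9](Cc1ccco1)Cc1ccco1`. In it, C9 is double-bonded to O6, O6 is singly bonded to O7, and the formal charges are plus on O6 and minus on O7. The other is water, `[OH2:4]`: O4 carries H4 and one further, unnamed hydrogen. Right side, one molecule, `OOC(O)(Cc1ccco1)Cc1ccco1`, with no formal charge on any atom.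

Now what sits at C9. Besides O6 it bears two identical arms. Each arm is a methylene group leading to a furan ring, a five-membered ring with one oxygen, attached through the ring carbon next to that oxygen.

Going through the atoms: O4 sits on C9 in the product as a hydroxy group, with the unnamed hydrogen on it. H4 passes from O4 to O7, the terminal oxygen of the carbonyl oxide, and O6 and O7 with H4 make up a hydroperoxy group on C9. C9-O6 drops to a single bond, and the plus and minus marks are gone. C9 has three neighbours on the left and four on the right: O4, O6 and the two methylene carbons. With its two identical arms, C9 is no stereocentre in the product.

A reaction energy is the difference between the separate, relaxed molecules of the two sides; electronic energies in the gas phase are used throughout; both levels are run on one set of geometries, from B3LYP-D3(BJ)/def2-SVP. This step's reaction energy is -45.3 kcal/mol at M06-2X/def2-TZVP and -43.7 kcal/mol at ωB97M-V/def2-TZVP; that is a shift of +1.6 kcal/mol. Among the 95 steps counted for this class, shifts run from +0.5 kcal/mol to +2.2 kcal/mol in eight cases of ten, with a median of +1.6 kcal/mol; among those counted, this step lies inside that span. Given a further step of the class, add 1.6 kcal/mol to the value at M06-2X/def2-TZVP, and the result estimates that step's reaction energy at ωB97M-V/def2-TZVP, give or take 1.1 kcal/mol (how far that span reaches from its median); the margin tells how well the one level can stand in for the other in this class, not how accurate either is. On this step -45.3 kcal/mol plus 1.6 kcal/mol gives -43.7 kcal/mol, which is the value computed at ωB97M-V/def2-TZVP to the tenth.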